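In `CC1(C)[NH:1][C@H:6]1C#N>>CC1(C)[NH2+:1][C-:6]1C#N`, N1-H6 forms and C6-H6 breaks. In this step a hydrogen-nitrogen bond forms and a carbon-hydrogen bond breaks; the steps of its class, steps that start from one molecule, taken from two public data sets and computed anew, all share this pattern of bonds between the same elements. For the class it counts which bonds change and which of them share an atom, nothing else in the molecule; no member has more than 9 non-hydrogen atoms.

What is the reactant? It is an aziridine, a saturated three-membered ring of one nitrogen and two carbons, drawn with no formal charge on any atom.

Which atoms make up that ring? They are N1, C6 and an unlabelled carbon that carries two methyl groups.

What sits on N1? This nitrogen has three bonds as drawn: one to C6, one to the dimethyl-bearing carbon and one to a hydrogen of its own, which is a different atom from H6.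

What sits on C6? This carbon has four bonds: one to N1, one to the dimethyl-bearing carbon, one to the cyano group and one to H6. It is drawn as a stereocentre.

How do the reacting atoms stand to each other? N1 and C6 are neighbours, joined directly by a ring bond. H6 is the atom that the two changing bonds share, and it leaves C6 for N1.

What is new in the product? N1 bears two hydrogens and a formal positive charge. C6 bears no hydrogen and a formal negative charge, and the drawing marks no stereocentre there.

Measured from the minimum at the reactant end of the path, the two barriers share one level, B3LYP-D3(BJ)/def2-SVP, which also gave geometries and harmonic frequencies; the gas counts as ideal, 1 atm, 298.15 K; in this class one molecule passes through the saddle point. To reach a free energy of activation the electronic barrier is corrected for zero-point energy, for thermal enthalpy and, through minus the temperature times its change, for entropy. This step's barrier: 61.4 kcal/mol in electronic energy, 57.9 kcal/mol in free energy; the correction is -3.5 kcal/mol. In the 197 steps counted for this class the median correction is -3.7 kcal/mol, four in five from -4.4 kcal/mol to -3.0 kcal/mol; this step's correction lies inside that range. An estimate for a further step of the class: its electronic barrier with 3.7 kcal/mol taken off, give or take 0.7 kcal/mol; at least four counted steps in five bear that out. On this step the rule predicts 57.7 kcal/mol, the calculation finds 57.9 kcal/mol, 0.2 kcal/mol away, inside the margin.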